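Student: If a paper quotes one barrier for this addition, how far does that number move when the level is changed?

Tutor: Let us start from the structures. One molecule is `N[C:5](O)=[O:6]`. Its carbon C5 carries an amino group and a hydroxyl group and is doubly bonded to O6. The other is `C=[C:1]=[CH:3][NH2:7]`. Here C1 is the middle carbon of the allene, with a terminal methylene group on one side and C3 on the other. C3 bears the amino nitrogen N7, and N7 holds H7.

Now look at the product, `[H]/[N:7]=[CH:3]\[C:1](=C)[C:5](N)(O)[OH:6]`. C5-C1 forms, O6-H7 forms and N7-H7 breaks. C1-C3 drops to a single bond, C3-N7 rises to a double bond, and C5-O6 drops to a single bond. At the saddle point the reacting atoms C1, C3, N7, H7, O6 and C5 form a ring of six atoms. The terminal methylene group stays doubly bonded to C1 throughout, and C5 ends up with two hydroxyl groups and its amino group.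

The saddle point and the minima on both sides were optimised at B3LYP-D3(BJ)/def2-SVP, and the other levels are single points on those structures. How high is the barrier at each level? By how much does each of the other levels shift it? A convention comes before the energies: unless something else is named, an energy here is an electronic energy at B3LYP-D3(BJ)/def2-SVP in the gas phase, and a barrier is counted from the separated molecules.

For this step the calculation shows that, keeping the structures of the saddle point and of the minima on both sides as B3LYP-D3(BJ)/def2-SVP gave them, the barrier in electronic energy above the separated molecules in the gas phase is 37.6 kcal/mol at B3LYP-D3(BJ)/def2-SVP, 44.4 kcal/mol at B3LYP/def2-SVP and 43.0 kcal/mol at M06-2X/def2-TZVP.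

Next come the shifts against the level of the geometries. According to the calculation, going from B3LYP-D3(BJ)/def2-SVP to B3LYP/def2-SVP//B3LYP-D3(BJ)/def2-SVP, in electronic energy in the gas phase, raises the barrier, counted from the separated molecules, by 6.8 kcal/mol. For the remaining level, going from B3LYP-D3(BJ)/def2-SVP to M06-2X/def2-TZVP//B3LYP-D3(BJ)/def2-SVP, in electronic energy in the gas phase, raises the barrier, counted from the separated molecules, by 5.4 kcal/mol.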